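Which bonds must be made and broken in `CCO[CH2:3][C:2](=O)[CH:8]=[N+:6]=[N-:5]>>CCO[CH2:3][CH:8]=[C:2]=O.[N:6]#[N:5]`, and what stands at the reacting atoms?

As drawn, from left to right, this step is a Wolff rearrangement.

C3-C8 forms; C3-C2 and C8-N6 break. C3 passes from C2 to C8 and brings its ethoxy group with it. The reactant is a diazo ketone, in which C2 is the carbonyl carbon, joined to C3 and to C8. C3 is a methylene carbon bonded to the ethoxy oxygen. C8 bears one hydrogen and the diazo group, where N6 has the formal positive charge and N5 the formal negative charge. C2-C8 rises to a double bond. The organic product is a ketene: C2 is double-bonded to both C8 and its oxygen, and C8 bears the hydrogen and the ethoxymethyl group. The other product is dinitrogen, a neutral molecule with a triple bond between N6 and N5. The product side carries no formal charges.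

The comparison is of electronic energies in the gas phase; by reaction energy is meant the difference between the separate, relaxed molecules of the two sides; both levels are run on one set of geometries, from B3LYP-D3(BJ)/def2-SVP. This step's reaction energy reads -32.5 kcal/mol at M06-2X/def2-TZVP and -34.0 kcal/mol at ωB97M-V/def2-TZVP, a shift of -1.5 kcal/mol. Over 110 counted steps of this class, shifts run from -1.6 kcal/mol to -1.2 kcal/mol in eight cases of ten, with a median of -1.4 kcal/mol; among those counted, this step lies inside that span. With a further step of this class in hand, the class's rule gives that step's reaction energy at ωB97M-V/def2-TZVP as the one at M06-2X/def2-TZVP less 1.4 kcal/mol; 0.2 kcal/mol is the margin, that span's farthest reach from its median; what the margin covers is the shift's spread among the counted steps, not the error of either level. For this step the rule yields -32.5 kcal/mol less 1.4 kcal/mol, that is -33.9 kcal/mol; the calculation at ωB97M-V/def2-TZVP has -34.0 kcal/mol; the two values lie 0.1 kcal/mol apart, inside the margin.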